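Which groups sit on and next to the reacting atoms in `O=[C:7]=[CH:5]Cl.C1CO[CH:3]=[CH:9]C1>>O=[C:7]1[C@H:5](Cl)[C@H:9]2CCCO[C@@H:3]12`?

As drawn, from left to right, this step is a [2+2] cycloaddition of a ketene with an alkene to a cyclobutanone.

In `O=[C:7]=[CH:5]Cl`, C7 carries the oxygen through a double bond and is doubly bonded to C5. C5 bears a chlorine and a hydrogen. In `[CH:9]1=[CH:3]OCCC1`, C3 and C9 are the two alkene carbons of a six-membered ring, and each bears one hydrogen. C3 is bonded to the ring oxygen, and C9 to a methylene group of the ring.

Which bonds change, and between which atoms?

Two bonds form, C5-C9 and C7-C3. C5-C7 drops to a single bond, and C3-C9 drops to a single bond.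

What does the new skeleton look like as drawn?

In `O=[C:7]1[C@H:5](Cl)[C@H:9]2CCCO[C@@H:3]12`, C3, C5, C7 and C9 stand in a four-membered ring, which shares C3-C9 with the six-membered ring. C3, C5 and C9 are each drawn as stereocentres.

The structures are the gas-phase ones throughout, and a solvent model is laid on them in single-point calculations; a barrier is counted from the separated molecules; the level is B3LYP-D3(BJ)/def2-SVP throughout, and the kind of energy is electronic. In the gas phase this step's barrier is 18.1 kcal/mol; in a conductor-like polarizable continuum model of toluene it is 15.4 kcal/mol; that makes a shift of -2.7 kcal/mol. Taking the 79 counted steps of the class together, the median shift of the barrier is -1.7 kcal/mol; eight of ten lie between -3.1 kcal/mol and -0.9 kcal/mol; this step, itself counted, lies within that span. Turning to a further step of this class, its barrier in the gas phase less 1.7 kcal/mol stands for the one in the conductor-like model of toluene; the margin that goes with the estimate is 1.4 kcal/mol (so far does the span reach from its median); that margin is on the change of medium alone; more than half of the median shift is margin here (1.4 kcal/mol of 1.7 kcal/mol): the direction carries to a further step, the size much less so. Worked through for this step, 18.1 kcal/mol less 1.7 kcal/mol equals 16.4 kcal/mol, beside 15.4 kcal/mol computed in the conductor-like model of toluene, so that 1.0 kcal/mol lies between the two, inside the margin; had nothing been taken off, 2.7 kcal/mol would lie between the two.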